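Take the step as drawn: `[CH:9]#[N+:4][NH-:8].CC/[CH:2]=[N:5]/C>>CC[C@@H:2]1[NH:8][N:4]=[CH:9][N:5]1C`. Start with what sits on the reacting atoms. In the first molecule, C9 carries one hydrogen, N4 in the middle bears the formal plus charge, and N8 carries one hydrogen and the formal minus charge. In the second molecule, C2 bears an ethyl group and one hydrogen, and N5 bears a methyl group. What has to happen? You can read it off the product: C9-N5 forms, N8-C2 forms, C9-N4 drops from a triple to a double bond, and N5-C2 drops to a single bond. The atoms C2, N8, N4, C9 and N5 end up in a ring of five. The step drawn here, read from left to right, is a 1,3-dipolar cycloaddition of a nitrile imine to an imine. At the saddle point, the reacting atoms form a ring of five atoms.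

Where was that saddle point found? It and the minima on both sides were optimised at B3LYP-D3(BJ)/def2-SVP in the gas phase, and every other level here is a single point on those geometries. Two questions are open. What does going to another level do to the barrier? And how high is the barrier at each level? One convention comes before any energy: unless the sentence names something else, read every energy as electronic energy at B3LYP-D3(BJ)/def2-SVP in the gas phase and every barrier as measured from the separated molecules.

Begin with the dispersion term: at B3LYP-D3(BJ)/def2-SVP, in electronic energy, the D3(BJ) dispersion term lowers the barrier, counted from the separated molecules, by 5.5 kcal/mol. Now take the other basis set: set against B3LYP-D3(BJ)/def2-SVP, B3LYP/6-31G(d)//B3LYP-D3(BJ)/def2-SVP raises the barrier, counted from the separated molecules, by 4.3 kcal/mol (this shift includes the effect of dropping the dispersion correction); both barriers are in electronic energy in the gas phase. The same basis set with the dispersion term comes next: set against B3LYP-D3(BJ)/def2-SVP, B3LYP-D3(BJ)/6-31G(d)//B3LYP-D3(BJ)/def2-SVP lowers the barrier, counted from the separated molecules, by 1.2 kcal/mol; both barriers are in electronic energy in the gas phase. Then you change to another functional on the basis set of the geometry's own level: set against B3LYP-D3(BJ)/def2-SVP, ωB97X-D/def2-SVP//B3LYP-D3(BJ)/def2-SVP raises the barrier, counted from the separated molecules, by 1.9 kcal/mol; both barriers are in electronic energy in the gas phase. That functional also comes with a further basis set: set against B3LYP-D3(BJ)/def2-SVP, ωB97X-D/def2-TZVP//B3LYP-D3(BJ)/def2-SVP raises the barrier, counted from the separated molecules, by 3.8 kcal/mol; both barriers are in electronic energy in the gas phase.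

Now the barriers themselves, with the levels in the same order. The calculation starts from a 3.5 kcal/mol barrier in electronic energy above the separated molecules at B3LYP-D3(BJ)/def2-SVP in the gas phase. Beside it you place a 9.0 kcal/mol barrier in electronic energy above the separated molecules at B3LYP/def2-SVP//B3LYP-D3(BJ)/def2-SVP in the gas phase. Next stands a 7.8 kcal/mol barrier in electronic energy above the separated molecules at B3LYP/6-31G(d)//B3LYP-D3(BJ)/def2-SVP in the gas phase. Then comes a 2.3 kcal/mol barrier in electronic energy above the separated molecules at B3LYP-D3(BJ)/6-31G(d)//B3LYP-D3(BJ)/def2-SVP in the gas phase. The next level gives a 5.4 kcal/mol barrier in electronic energy above the separated molecules at ωB97X-D/def2-SVP//B3LYP-D3(BJ)/def2-SVP in the gas phase. The series closes with a 7.3 kcal/mol barrier in electronic energy above the separated molecules at ωB97X-D/def2-TZVP//B3LYP-D3(BJ)/def2-SVP in the gas phase.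

What about the two ends of the step? Again you start from the geometry's own level, with a -59.4 kcal/mol reaction energy in electronic energy between the separate, relaxed molecules of the two sides at B3LYP-D3(BJ)/def2-SVP in the gas phase. Beside it stands a -53.2 kcal/mol reaction energy in electronic energy between the separate, relaxed molecules of the two sides at B3LYP/def2-SVP//B3LYP-D3(BJ)/def2-SVP in the gas phase. Next you have a -53.0 kcal/mol reaction energy in electronic energy between the separate, relaxed molecules of the two sides at B3LYP/6-31G(d)//B3LYP-D3(BJ)/def2-SVP in the gas phase. Then comes a -59.2 kcal/mol reaction energy in electronic energy between the separate, relaxed molecules of the two sides at B3LYP-D3(BJ)/6-31G(d)//B3LYP-D3(BJ)/def2-SVP in the gas phase. The next level gives a -68.2 kcal/mol reaction energy in electronic energy between the separate, relaxed molecules of the two sides at ωB97X-D/def2-SVP//B3LYP-D3(BJ)/def2-SVP in the gas phase. The series closes with a -61.5 kcal/mol reaction energy in electronic energy between the separate, relaxed molecules of the two sides at ωB97X-D/def2-TZVP//B3LYP-D3(BJ)/def2-SVP in the gas phase.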